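The phenoxy member is `O=[c:6]1[o:4][c:7](-c2cccc(Oc3ccccc3)c2)[n:5][s:8]1>>O=[C:6]=[O:4].c1ccc(Oc2cccc([C:7]#[N+:5][S-:8])c2)cc1`, and the acetyl member is `CC(=O)c1cccc(-[c:7]2[n:5][s:8][c:6](=O)[o:4]2)c1>>CC(=O)c1cccc([C:7]#[N+:5][S-:8])c1.O=[C:6]=[O:4]`. The two reactions shown share their class: either one, taken from left to right as drawn, is a loss of carbon dioxide from a 1,3,4-oxathiazol-2-one to a nitrile sulfide.

The phenoxy member and the acetyl member share one pattern on the left-hand side: a single molecule built on a five-membered ring. The ring runs from O4 to C7, then through N5 and S8 to C6 and back to O4. C6 carries a carbonyl oxygen outside the ring, and C7 carries a benzene ring. The right-hand side of each reaction holds two molecules. One is carbon dioxide, made of C6, O4 and the carbonyl oxygen. The other is an open chain: the benzene ring stands on C7, C7 is joined to N5 and N5 to S8, with a formal positive charge on N5 and a formal negative charge on S8. Two bonds are gone on the right-hand side: C7-O4 and S8-C6. No two atoms that are apart on the left-hand side are joined on the right-hand side; what that side newly has is the triple bond C7-N5 and the double bond C6-O4.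

The one group changed is the substituent on the benzene ring: a phenoxy group, joined through its oxygen, in the phenoxy member, and an acetyl group, joined through its carbonyl carbon, in the acetyl member. On the left-hand side it sits further off from the changing bonds, at the meta position relative to the ring carbon bonded to C7. On the right-hand side it keeps that position in the nitrile sulfide.

A difference of 1.0 kcal/mol or less is too close to call; above that, the lower reaction energy is the more negative or less positive one; the reaction energies compared come from the single level B3LYP-D3(BJ)/def2-SVP, for the gas phase; the four numbers rest on the structures optimised at B3LYP-D3(BJ)/def2-SVP, on which the harmonic frequencies are computed at the same level; one definition serves both members: right-hand side less left-hand side, taken between the separate, relaxed molecules of the two sides; each free energy is that of ideal gases at 1 atm and 298.15 K; both reactions split one molecule into two; the entropy gained with the new free motion enters only the free energy, with a minus sign. In electronic energy the phenoxy member shows a reaction energy of 14.7 kcal/mol, the acetyl member one of 15.1 kcal/mol; neither is named as the lower, since 0.4 kcal/mol is too close to call. The phenoxy member's reaction energy in free energy amounts to -0.2 kcal/mol, the acetyl member's to 1.0 kcal/mol; the difference comes to 1.2 kcal/mol, and the lower value belongs to the phenoxy member. The difference, the acetyl member's reaction energy less the phenoxy member's, is itself a reaction energy: that of a formal exchange, the acetyl member's reaction run forwards and the phenoxy member's run backwards. From electronic energy to free energy, -14.9 kcal/mol is the shift of the phenoxy member's reaction energy and -14.1 kcal/mol that of the acetyl member's; the difference between the two changes by 0.8 kcal/mol, from +0.4 kcal/mol to +1.2 kcal/mol. The count for this class covers 189 pairs built from 157 reactions: the median shift of a reaction energy is 14.0 kcal/mol in size, the median change of a difference 0.2 kcal/mol; eight in ten differences change by 0.5 kcal/mol or less; for the 50 pairs that can be ranked in electronic energy, the ranking in free energy is the same in 43, reversed in none and too close to call in 7; this pair is one of the pairs counted for the class. For one more pair from the class, no correction is applied: the difference in electronic energy is taken over in free energy, and eight times out of ten that misses by 0.5 kcal/mol or less; the lower member stays the lower in 43 of 50 pairs that can be ranked; a difference changes by 0.2 kcal/mol in the median, a reaction energy on its own shifts by 14.0 kcal/mol: at least twice as much; agreement between the two settings is counted; the accuracy of the harmonic treatment is a separate matter. For this pair the rule is off by 0.8 kcal/mol, a miss outside the 0.5 kcal/mol that covers eight pairs in ten; the call is too close in electronic energy; in free energy the lower reaction energy belongs to the phenoxy member.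

How often such an estimate holds was counted on some computed cases of the class; for further cases it may hold less often.

On the same geometries ωB97M-V/def2-TZVP gives electronic reaction energies of +21.7 kcal/mol for the phenoxy member and +22.5 kcal/mol for the acetyl member. In free energy that makes +6.8 kcal/mol for the phenoxy member, so the sign there depends on the level.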